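Student: If a paper quotes one barrier for this cycloaddition, how high does the same barrier come out at other levels of theory?

Tutor: Let us start with the two molecules as they are drawn. The first is `CC[C:8](C)=[N+:6]=[N-:9]`. Its carbon C8 carries an ethyl group and a methyl group, and it is doubly bonded to N6, which bears the formal positive charge. N6 in turn is doubly bonded to the terminal N9, which bears the formal negative charge. The second molecule is `N#CC[CH:2]=[CH2:7]`. Here C7 is an unsubstituted methylene end, and C2 carries one hydrogen and a methylene group that leads on to the cyano group.

Now look at the product, `CC[C@@:8]1(C)[N:6]=[N:9][CH2:7][C@H:2]1CC#N`. C8-C2 forms and N9-C7 forms, so a ring closes; as drawn it has five members, namely C8, N6, N9, C7 and C2. C8-N6 drops to a single bond, and C2-C7 drops to a single bond as well. The double bond of the product lies between the two nitrogen atoms. C8 and C2 both become stereocentres, and they sit next to each other in the ring, C8 with its ethyl and methyl groups and C2 with the chain that ends in the cyano group.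

That is what the drawings tell us. What they leave open is the energy. How high is the saddle point above the two separate molecules? How does the number differ when the energy is evaluated at another level? A word on convention comes before any number: energies are given in electronic energy at B3LYP-D3(BJ)/def2-SVP in the gas phase, unless something else is named, and a barrier is counted from the separated molecules. The saddle point and the minima on both sides were optimised at that level, and every other level is a single point on those structures.

At the geometry's own level the step has an 8.5 kcal/mol barrier in electronic energy above the separated molecules at B3LYP-D3(BJ)/def2-SVP in the gas phase. The ring closure comes with a -35.3 kcal/mol reaction energy in electronic energy between the separate, relaxed molecules of the two sides at B3LYP-D3(BJ)/def2-SVP in the gas phase.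

Take next the level that keeps the same basis set. It yields an 8.0 kcal/mol barrier in electronic energy above the separated molecules at PBE0-D3(BJ)/def2-SVP//B3LYP-D3(BJ)/def2-SVP in the gas phase. Set against the geometry's own level, going from B3LYP-D3(BJ)/def2-SVP to PBE0-D3(BJ)/def2-SVP//B3LYP-D3(BJ)/def2-SVP, in electronic energy in the gas phase, moves the barrier, counted from the separated molecules, by 0.5 kcal/mol, which counts as about the same. For the reaction energy one finds a -43.4 kcal/mol reaction energy in electronic energy between the separate, relaxed molecules of the two sides at PBE0-D3(BJ)/def2-SVP//B3LYP-D3(BJ)/def2-SVP in the gas phase.

Then comes its partner with the other basis set, where the single points give a 9.8 kcal/mol barrier in electronic energy above the separated molecules at PBE0-D3(BJ)/def2-TZVP//B3LYP-D3(BJ)/def2-SVP in the gas phase. Here going from B3LYP-D3(BJ)/def2-SVP to PBE0-D3(BJ)/def2-TZVP//B3LYP-D3(BJ)/def2-SVP, in electronic energy in the gas phase, raises the barrier, counted from the separated molecules, by 1.3 kcal/mol. The product side stands at a -40.6 kcal/mol reaction energy in electronic energy between the separate, relaxed molecules of the two sides at PBE0-D3(BJ)/def2-TZVP//B3LYP-D3(BJ)/def2-SVP in the gas phase.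

One level remains. The computed value there is a 10.8 kcal/mol barrier in electronic energy above the separated molecules at M06-2X/6-311+G(d,p)//B3LYP-D3(BJ)/def2-SVP in the gas phase, and the ring closure has a -41.1 kcal/mol reaction energy in electronic energy between the separate, relaxed molecules of the two sides at M06-2X/6-311+G(d,p)//B3LYP-D3(BJ)/def2-SVP in the gas phase. As for the shift, going from B3LYP-D3(BJ)/def2-SVP to M06-2X/6-311+G(d,p)//B3LYP-D3(BJ)/def2-SVP, in electronic energy in the gas phase, raises the barrier, counted from the separated molecules, by 2.4 kcal/mol.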